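Which bonds have to be made and broken in `CO[C:7]1=[CH:3][CH2:5][CH:9]=[C:2](C)[CH2:8]1>>CO[c:7]1[cH:3][cH:5][cH:9][c:2](C)[cH:8]1.[H][H]`, and where does this step stand within its class?

As drawn, from left to right, this step is a loss of dihydrogen from a cyclohexa-1,4-diene to an arene.

One bond has to be made, H5-H8, and two have to be broken, H5-C5 and C8-H8. The reactant `CO[C:7]1=[CH:3][CH2:5][CH:9]=[C:2](C)[CH2:8]1` is a six-membered carbon ring with two ring double bonds, C3-C7 and C2-C9. A methoxy group stands on C7 and a methyl group on C2. C5 and C8 are the two ring methylene carbons: H5 is one of the two hydrogens on C5, and H8 is one of the two on C8. C5 lies between C3 and C9, which carry one hydrogen each; C8 lies between C7 and C2, the two ring carbons with substituents. The product side holds the arene `CO[c:7]1[cH:3][cH:5][cH:9][c:2](C)[cH:8]1` and dihydrogen `[H][H]`. In the arene, C5 and C8 carry one hydrogen each, and C5-C3, C5-C9, C7-C8 and C8-C2 gain double-bond character.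

The geometries come from B3LYP-D3(BJ)/def2-SVP and stay the same at both levels; a reaction energy is the difference between the separate, relaxed molecules of the two sides; electronic energies in the gas phase are used throughout. The reaction energy of this step is 0.6 kcal/mol at B3LYP/def2-SVP, 1.9 kcal/mol at B3LYP-D3(BJ)/def2-SVP, a shift of +1.3 kcal/mol. Over 117 counted steps of this class, the shift has a median of +1.3 kcal/mol, eight of ten from +1.2 kcal/mol to +1.9 kcal/mol; among those counted, this step lies inside that span. On a further step of the class, the class's rule gives its reaction energy at B3LYP-D3(BJ)/def2-SVP as the one at B3LYP/def2-SVP plus 1.3 kcal/mol, allowing 0.6 kcal/mol, that span's farthest reach from its median; the margin tells how well the one level can stand in for the other in this class, not how accurate either is. Worked on this step, 0.6 kcal/mol plus 1.3 kcal/mol makes 1.9 kcal/mol: the value at B3LYP-D3(BJ)/def2-SVP, to the tenth.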